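What could the forecaster see, and what not? It had the structures, the bonds that change, the level and the medium asked for, and no number of the calculation. You get the same view: `CC[N+:9](=[CH2:3])[O-:2].C[C:8](C)=[CH:4]C(F)F>>CC[N:9]1[CH2:3][C:8](C)(C)[C@@H:4](C(F)F)[O:2]1`. The step drawn here, read from left to right, is a 1,3-dipolar cycloaddition of a nitrone to an alkene. Partner A is `[CH2:3]=[N+:9]([O-:2])CC`, which bears O2, C3 and N9, and partner B is `C[C:8](C)=[CH:4]C(F)F`, which bears C4 and C8.

Read the drawing atom by atom. In partner A, C3 is a methylene end joined by a double bond to N9, and N9 carries an ethyl group and O2, with a formal positive charge on N9 and a formal negative charge on O2. In partner B, a double bond joins C8, which bears two methyl groups, to C4, which bears one hydrogen and the difluoromethyl group. Which bonds must change? C3-C8 forms and O2-C4 forms, while C3-N9 drops to a single bond and C8-C4 drops to a single bond. The drawn product is a ring of five atoms: N9, C3, C8, C4 and O2.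

Now think along with the forecaster. How high should the barrier be? The forecaster reasoned that the cost would come from forming a bond at the fully substituted C8 and from uniting two partners. It guessed a figure for that free-energy barrier from the complex of the two partners. And the new bonds at the transition state? The forecaster reasoned that the two methyl groups on C8 would hold C3 back. It expected O2 to advance onto the less hindered C4. It expected the C3-C8 distance to be the longer of the two. How would the transition state look overall? The forecaster concluded that it would be central.

Now the calculation. Does anything stand between the two ends of the path? The path runs in one stage, over a saddle point with a single imaginary frequency of 389i cm-1. Go to that saddle point and take the carbon-carbon contact: the optimised structure has a C3-C8 distance of 2.11 Å at the transition state. The forecast of 2.40 Å for C3-C8 turned out 0.29 Å too long. Turn to the carbon-oxygen contact, where you find an O2-C4 distance of 2.12 Å. The forecast of 2.05 Å for O2-C4 turned out 0.07 Å too short, which counts as a hit. Carry on along the path and you reach a C3-C8 distance of 1.56 Å at the product end of the path and an O2-C4 distance of 1.43 Å.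

Distances tell you where the atoms stand, but what about the bonding? Bond orders are Wiberg bond orders in the IAO basis and charges are IAO charges, at B3LYP-D3(BJ)/def2-SVP. The saddle point carries a bond order of 0.43 for C3-C8 at the transition state and a bond order of 0.35 for O2-C4. Beside them stand a bond order of 1.34 for C3-N9, a bond order of 1.42 for C8-C4 and a bond order of 1.23 for N9-O2. How far has each forming bond come? C3-C8 has made 45% of its change in bond order, and O2-C4 has made 36% of its change in bond order. On average the two forming bonds stand at 41% of their change in bond order, and the pair shows a synchronicity of 0.89 at the transition state. The blind forecast that the transition state would be central holds: this is a central transition state.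

What about the frontier orbitals of the two partners? The gap from the HOMO of partner A to the LUMO of partner B at B3LYP-D3(BJ)/def2-SVP, 5.7 eV, is smaller than the gap from the HOMO of partner B to the LUMO of partner A at B3LYP-D3(BJ)/def2-SVP, 6.5 eV.

Time for the energies. Unless the sentence names something else, read every energy as free energy (harmonic, 1 atm) at ωB97X-D/def2-TZVP on geometries from B3LYP-D3(BJ)/def2-SVP in the gas phase and every barrier as measured from the complex of the two partners. What of the two ends of the path? Between them lies a reaction energy of -13.3 kcal/mol in free energy (harmonic, 1 atm) between the minima at the two ends of the path at ωB97X-D/def2-TZVP//B3LYP-D3(BJ)/def2-SVP in the gas phase. And what does it take to bend the partners into the shape of the saddle point? The electronic distortion energy of partner B at B3LYP-D3(BJ)/def2-SVP in the gas phase, 13.8 kcal/mol, is smaller than that of partner A, 15.2 kcal/mol. The pair then shows an electronic interaction energy of -21.7 kcal/mol between the two distorted partners at the transition state at B3LYP-D3(BJ)/def2-SVP in the gas phase. How high is the climb in free energy? The barrier in free energy (harmonic, 1 atm) above the complex of the two partners in the gas phase, always with the saddle point and the minima on both sides as optimised at B3LYP-D3(BJ)/def2-SVP, comes to 21.4 kcal/mol at B3LYP-D3(BJ)/def2-SVP, 25.1 kcal/mol at B3LYP-D3(BJ)/def2-TZVP, 22.7 kcal/mol at PBE0-D3(BJ)/def2-TZVP, 25.8 kcal/mol at ωB97M-V/def2-TZVP and 27.0 kcal/mol at ωB97X-D/def2-TZVP. The blind forecast of 26.0 kcal/mol for the barrier in free energy (harmonic, 1 atm) above the complex of the two partners at ωB97X-D/def2-TZVP//B3LYP-D3(BJ)/def2-SVP in the gas phase turned out 1.0 kcal/mol too low, which counts as a hit.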